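`O=[S@@:9]1[CH2:3][CH:7]=[CH:2][CH2:4][O:5]1>>O=[S:9]=[O:5].[CH2:3]=[CH:7][CH:2]=[CH2:4]`

`CC(=O)[C:7]1=[CH:2][CH2:4][O:5][S@:9](=O)[CH2:3]1>>CC(=O)[C:7]([CH:2]=[CH2:4])=[CH2:3].O=[S:9]=[O:5]`

As drawn, from left to right, either reaction is a retro-hetero-Diels-Alder loss of sulfur dioxide from a sultine to a diene.

The single change between the two structures sits on C7: the hydrogen member bears a hydrogen atom there, and the acetyl member bears an acetyl group, joined through its carbonyl carbon. Each reactant is a six-membered ring running from S9 through C3, C7, C2, C4 and O5 back to S9, with a double bond between C7 and C2 and an oxygen outside the ring on S9. In both reactions two bonds break, C3-S9 and C4-O5, and no new bond between separate atoms forms. Among the atoms that stay bonded, C3-C7 rises to a double bond, C2-C4 rises to a double bond, O5-S9 rises to a double bond, and C7-C2 drops to a single bond. No bond to C7 breaks, and the atom keeps its three neighbours. The changed group therefore sits on an atom next to C3, which loses its bond to S9. The products are sulfur dioxide, made up of S9, O5 and the outer oxygen, and a diene with the carbon chain C3, C7, C2, C4. In the acetyl member the diene carries the intact acetyl group on C7, an inner carbon of that chain.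

No structure is optimised anew for the other kind of energy: geometries and harmonic frequencies are those of B3LYP-D3(BJ)/def2-SVP; every barrier below is computed at B3LYP-D3(BJ)/def2-SVP in the gas phase; both members' barriers are counted from the reactant at its lowest located minimum; at 1.0 kcal/mol or less a gap counts as too close to call; the free energies are for 298.15 K, each molecule taken as an ideal gas at 1 atm.

The hydrogen member's barrier stands at 21.5 kcal/mol and the acetyl member's at 23.8 kcal/mol in electronic energy: the two lie 2.3 kcal/mol apart, and the hydrogen member has the lower barrier.

The hydrogen member comes to a barrier of 19.5 kcal/mol in free energy, the acetyl member to one of 21.6 kcal/mol; between the two lies a gap of 2.1 kcal/mol, the hydrogen member being the lower.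

Between electronic energy and free energy the two barriers move by -2.0 kcal/mol (the hydrogen member) and -2.2 kcal/mol (the acetyl member); the acetyl member's barrier less the hydrogen member's makes a gap of +2.3 kcal/mol before the change and of +2.1 kcal/mol after, a move of 0.2 kcal/mol.

For the 240 pairs counted in this class, which 221 reactions make up, 2.0 kcal/mol is the median size of a barrier's move and 0.3 kcal/mol that of a gap's; eight of ten gaps move by 0.6 kcal/mol or less; the order that is called in electronic energy, in 117 pairs, stands in free energy in 109, is turned round in none and is too close to call in 8; this pair is one of those counted.

As for a further pair of this class, the gap in electronic energy carries over to free energy as it is, within 0.6 kcal/mol in eight cases of ten; a barrier by itself moves by 2.0 kcal/mol in the median, at least twice as far as a gap (0.3 kcal/mol); how true the harmonic treatment is lies outside these numbers.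

The gap of this pair moves by 0.2 kcal/mol, which lies within the 0.6 kcal/mol of eight in ten; and the order stands: the lower barrier is the hydrogen member's in electronic energy and in free energy.

How often such an estimate holds was counted on some computed cases of the class; for further cases it may hold less often.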